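`CC(=O)N(C)c1ccc([CH2:4][c:2]2[n:8][o:6][c:7](=O)[o:9]2)cc1`

A: On C2 sits a methylene, C4, and that methylene carries a benzene ring whose para position holds an amide nitrogen with a methyl and an acetyl group; C2 itself belongs to a five-membered ring of C2, N8, O6, C7 and O9, with a carbonyl oxygen on C7: `CC(=O)N(C)c1ccc([CH2:4][c:2]2[n:8][o:6][c:7](=O)[o:9]2)cc1>>CC(=O)N(C)c1ccc([CH2:4][N:8]=[C:2]=[O:9])cc1.O=[C:7]=[O:6]`.

B: What lies next to C2 in that ring?

A: N8 on one side, O9 on the other. N8 is bonded to O6, and O6 and O9 are both bonded to C7, so C7 stands between two ring oxygens and bears the carbonyl oxygen as well.

B: And on the right of the arrow?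

A: Two molecules. One keeps the benzylic methylene, but C4 now stands on N8, and N8 is joined to C2, which ends in O9: an isocyanate. The other is carbon dioxide, built from C7, O6 and the carbonyl oxygen.

B: So the ring is gone. Which bonds have to change?

A: Three bonds break: C4-C2, N8-O6 and C7-O9. One new bond forms, C4-N8.

B: So the methylene carbon passes from C2 to its ring neighbour N8?

A: Yes, and N8 is the atom whose bond to O6 breaks.

B: What becomes of the two ring oxygens?

A: O9 stays on C2, and C2-O9 rises to a double bond. O6 stays on C7, and O6-C7 rises to a double bond.

B: Does the benzene ring or the amide group appear among the changes?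

A: Neither does; both stand as drawn on each side of the arrow.

B: How high does this step stand?

A: Each number in a solvent rests on single points at the gas-phase geometries, in electronic energy at B3LYP-D3(BJ)/def2-SVP, and is set against the gas phase; the barrier is counted from the minimum at the reactant end of the path; up to 0.5 kcal/mol counts as about the same. For this passage of C4 from C2 to N8 the calculation gives a barrier of 37.1 kcal/mol in the gas phase.

B: For acetonitrile, the conductor-like model raises the barrier by 1.6 kcal/mol; SMD raises it by 1.5 kcal/mol.

A: For toluene, the conductor-like model raises the barrier by 0.8 kcal/mol; SMD raises it by 0.9 kcal/mol.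

B: Acetonitrile leaves the barrier 0.8 kcal/mol above where toluene leaves it, both in the conductor-like model.

A: Charges are IAO charges.

B: The labelled atoms are the methylene carbon C4 and the five ring atoms C2, N8, O6, C7 and O9; at them C4-N8 forms, C4-C2, N8-O6 and C7-O9 break, and C2-O9 and O6-C7 rise to double bonds.

A: At the transition state the labelled atoms bear 0.36 e more charge, signs aside, than at the reactant end of the path. Take 100 steps computed alike whose labelled atoms bear over 0.10 e more charge, signs aside, at the transition state: acetonitrile in the conductor-like model lowers the barrier in 62 of them, leaves it about the same in 21 and raises it in 17; this step is among the 17 with the higher barrier; in SMD acetonitrile raises this step's barrier.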